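At the reactant end of the path the two partners stand as drawn: `COC[S:5](=O)COC.C[C:2](=[O:1])[O:6][OH:7]>>COC[S:5](=O)(COC)=[O:7].C[C:2]([OH:1])=[O:6]`. As drawn, from left to right, this step is an oxidation of a sulfoxide to a sulfone by a peracid.

The sulfoxide `COC[S:5](=O)COC` has its sulfur S5 bonded to one oxygen and to two carbon atoms, and each of these carbons carries a methoxy group. In the peracid `C[C:2](=[O:1])[O:6][OH:7]`, C2 carries a methyl group, O1 by a double bond and O6 by a single bond; O6 is bonded to O7, and O7 to H7. Comparing the two sides of the arrow, O7 ends up on S5 and H7 ends up on O1. S5 keeps the oxygen it already has, so the sulfur in `COC[S:5](=O)(=[O:7])COC` carries two oxygens. The methoxy groups and the methyl group are drawn alike on both sides. Two bonds form, S5-O7 and H7-O1. Two bonds break, O7-H7 and O7-O6. Around C2, O6-C2 rises to a double bond and C2-O1 drops to a single bond, which leaves `CC(=O)O`. Three matters stand open here: where the transition state lies, how high it stands, and in what order the four bonds change.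

Throughout, the level is B3LYP-D3(BJ)/def2-SVP in the gas phase and the energies are given in electronic energy, unless something else is named; a barrier is counted from the complex of the two partners. By bond order is meant the Wiberg bond order in the IAO basis, by charge the IAO charge. The path has a single stage.

Where on that path does the transition state lie? The transition state lies at 36% of the stretch of the path in which the bonds change. Three of the changing bonds meet at O7: S5-O7, O7-H7 and O7-O6. Around O7, 36% into the stretch of the path in which the bonds change, the electronic energy at B3LYP-D3(BJ)/def2-SVP in the gas phase stands at 11.4 kcal/mol above the complex of the two partners; S5-O7 is 2.13 Å long (bond order 0.34), H7-O1 is 1.67 Å long (0.14), O7-H7 is 1.01 Å long (0.72), O7-O6 is 1.81 Å long (0.51).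

How high does the climb to that point stand? The calculation gives an 11.4 kcal/mol barrier in electronic energy above the complex of the two partners at B3LYP-D3(BJ)/def2-SVP in the gas phase. Beside it stands a 21.8 kcal/mol barrier in electronic energy above the complex of the two partners at ωB97M-V/def2-TZVP//B3LYP-D3(BJ)/def2-SVP in the gas phase.

How far have the four bonds come at the transition state? The four forming and breaking bonds have made 24% of their change in bond order at the transition state, on average: by that measure (under 40% early, over 60% late) it is early; where it lies on the way, in per cent of the stretch, is another measure.

Which has come further there, S5-O7 or O7-O6? At the transition state, O7-O6 is further along than S5-O7. And S5-O7 or O7-H7? S5-O7 is further along than O7-H7 at the transition state.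

Do the bonds change together or one after the other along the whole path? Along the path S5-O7 lags behind O7-O6, and along the path O7-H7 lags behind S5-O7. Along the path H7-O1 and O7-H7 change together.

Where does each bond reach the midpoint of its change? O7-O6 reaches half of its change at 39% of the stretch of the path in which the bonds change, and S5-O7 reaches half of its change at 58% of that stretch. H7-O1 reaches half of its change at 84% of that stretch, and O7-H7 reaches half of its change at 85% of that stretch.

The atoms to look at now are H7 and O1, with O7 and O6 beside them; H7 is bonded to O7 on the left of the arrow and to O1 on the right. Around H7, 100% into the stretch of the path in which the bonds change, the electronic energy at B3LYP-D3(BJ)/def2-SVP in the gas phase stands at 32.4 kcal/mol below the complex of the two partners; S5-O7 is 1.62 Å long (bond order 1.01), H7-O1 is 1.01 Å long (0.69), O7-H7 is 1.61 Å long (0.16), O7-O6 is 2.33 Å long (0.02).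

The point at 100% of that stretch is not the path's end: its energy stands 31.3 kcal/mol above the minimum at the product end of the path. Next comes a reaction energy in electronic energy between the minima at the two ends of the path at B3LYP-D3(BJ)/def2-SVP in the gas phase that comes to -63.7 kcal/mol. A basis as small as def2-SVP describes oxidised sulfur poorly. For steps of this kind the more reliable ωB97M-V/def2-TZVP puts the reaction energy about 14 kcal/mol lower than B3LYP-D3(BJ)/def2-SVP does, which would make it about -78 kcal/mol for this step.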